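Start with the drawing. `CC[CH:6]=[N+:3]=[N-:1].C1COC([C:2]#[CH:9])O1>>CC[C@H:6]1[N:3]=[N:1][C:2](C2OCCO2)=[CH:9]1` has a diazo compound with an ethyl group on C6, and an alkyne whose C2 carries a five-membered ring with two oxygens and whose C9 carries only a hydrogen. C6 and N1 stand at the two ends of the diazo unit, with N3 between them. Two new bonds are needed, C6-C9 and N1-C2. The product `CC[C@@H]1C=C(C2OCCO2)N=N1` has a five-membered ring with two nitrogens in it.

The second member changes one group. Its diazo partner is `COC(=O)[CH:6]=[N+:3]=[N-:1]`, with a methoxycarbonyl group on C6 in place of the ethyl group. The alkyne stays as it was. The change therefore sits directly on an atom that takes on a new bond.

From the structures alone, the forecaster reasoned that a mild donor like ethyl would make the diazo compound a more reactive dipole. It argued that the ester group would pull density away from C6 and would damp the nucleophilic character needed to build the new bond to C9. Such a dipole should be sluggish toward an alkyne without strong activation. The forecaster judged that the acetal on C2 could not tip the pairing toward the ester-bearing dipole. The forecaster expected the ethyl member to have the lower barrier, and it guessed a definite size for the gap.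

What follows is electronic energy at ωB97M-V/def2-TZVP on geometries from B3LYP-D3(BJ)/def2-SVP in the gas phase, with each barrier counted from the complex of the two partners, wherever nothing else is named. On the ranking of the two members, the blind forecast that the ethyl member would have the lower barrier holds: the barrier in electronic energy above the complex of the two partners at ωB97M-V/def2-TZVP//B3LYP-D3(BJ)/def2-SVP in the gas phase for the ethyl member, 16.3 kcal/mol, is lower than that for the methoxycarbonyl member, 22.6 kcal/mol. As for the size of the gap, the blind forecast of 4.0 kcal/mol for the gap by which the ethyl member would lie below the other, both barriers taken in electronic energy above the complex of the two partners at ωB97M-V/def2-TZVP//B3LYP-D3(BJ)/def2-SVP in the gas phase, came out 2.3 kcal/mol too small. The barrier in electronic energy above the complex of the two partners at ωB97M-V/def2-TZVP//B3LYP-D3(BJ)/def2-SVP in the gas phase of the ethyl member lies 6.3 kcal/mol below that of the methoxycarbonyl member.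

Now the transition states. The group stands on C6. The bond to ask about next is C6-C9. The optimised structures have C6-C9 at 2.24 Å at the transition state of the ethyl member and C6-C9 at 2.21 Å at the transition state of the methoxycarbonyl member. The other new bond is N1-C2, at the nitrogen end of the diazo unit. Here N1-C2 at the transition state of the methoxycarbonyl member, 2.27 Å, is shorter than that bond at the transition state of the ethyl member, 2.38 Å.

How far have the new bonds come? The bond orders are of Wiberg's kind, in the IAO basis, at B3LYP-D3(BJ)/def2-SVP. On that measure, the two members are about the same in the share of its change in bond order that C6-C9 has made and the share of its change in bond order that N1-C2 has made, all at the transition state. Along the path, the transition state is early in both members. Turning to the product, the reaction energy in electronic energy between the minima at the two ends of the path at ωB97M-V/def2-TZVP//B3LYP-D3(BJ)/def2-SVP in the gas phase for the ethyl member, -57.4 kcal/mol, is lower than that for the methoxycarbonyl member, -45.5 kcal/mol.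

And the N1-C2 distance at the transition state: does it go along with the barrier in this pair?

In this pair the lower barrier in electronic energy above the complex of the two partners at ωB97M-V/def2-TZVP//B3LYP-D3(BJ)/def2-SVP in the gas phase goes with the longer N1-C2 distance at the transition state.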